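`FC(F)[C:3]([C:8]1=[C:9]([CH3:6])CCCC1)=[O:4]`

We start with what stands on the board. A ketone carries a difluoromethyl group on one side and a six-membered ring on the other. The carbonyl carbon C3 holds O4 and the difluoromethyl group and is bonded to C8 of that ring. C8 is double-bonded to C9, and C9 bears the methyl carbon C6, which holds H6. Written out, the step is `FC(F)[C:3]([C:8]1=[C:9]([CH3:6])CCCC1)=[O:4]>>FC(F)/[C:3](=[C:8]1\CCCC[C:9]1=[CH2:6])[OH:4]`.

The step drawn here, read from left to right, is a [1,5] sigmatropic shift of hydrogen from a methyl group, cis to the carbonyl group, to the oxygen of an enone or enal, giving a dienol.

On the right side, C3 carries O4 with the former H6 on it, C3 is double-bonded to C8, and C6 is a methylene end double-bonded to C9. So the H6-C6 bond breaks and the H6-O4 bond forms. C6-C9 rises to a double bond, C8-C3 rises to a double bond, C9-C8 drops to a single bond and C3-O4 drops to a single bond. If we trace the chain C6, C9, C8, C3, O4, H6 moves from one end of it to the other.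

The forecaster reasoned that H6 would travel through a cyclic arrangement of these atoms. The forecaster reasoned that one bond to hydrogen would be traded for another and that the double bonds would shift by one position, so it expected a single stage with no intermediate. The forecaster thought the ring would keep C6 near O4 at small cost. It judged the break of the methyl carbon-hydrogen bond to be costly all the same, mistaking that bond for an unactivated one when it is allylic, and it expected the oxygen to lower that cost only moderately. The forecaster expected H6-C6 to change before H6-O4. It also expected a central transition state.

Now we walk the path from the reactant end. What follows is electronic energy at B3LYP-D3(BJ)/def2-SVP in the gas phase, with each barrier counted from the minimum at the reactant end of the path, wherever nothing else is named. The bond orders are of Wiberg's kind, in the IAO basis and the charges are IAO charges.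

We put our finger on H6, between C6 and O4: the point at 7% of the stretch of the path in which the bonds change has an electronic energy at B3LYP-D3(BJ)/def2-SVP in the gas phase of 10.3 kcal/mol above the minimum at the reactant end of the path, with 1.78 Å for H6-O4 (bond order 0.06), 1.10 Å for H6-C6 (0.86).

Where does the transition state lie? The transition state comes at 43% of the stretch of the path in which the bonds change.

The climb to that saddle point comes out as a 30.1 kcal/mol barrier at ωB97M-V/def2-TZVP//B3LYP-D3(BJ)/def2-SVP in the gas phase, in electronic energy, above the minimum at the reactant end of the path. On the path itself we have a 27.0 kcal/mol barrier at B3LYP-D3(BJ)/def2-SVP in the gas phase, in electronic energy, above the minimum at the reactant end of the path. The blind forecast of 33.0 kcal/mol for the barrier in electronic energy above the minimum at the reactant end of the path at B3LYP-D3(BJ)/def2-SVP in the gas phase turned out 6.0 kcal/mol too high.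

As for the profile, the blind forecast that the path would run in one stage holds: the path has a single stage. Now the balance of the two bonds to H6 at the saddle point: the blind forecast that the transition state would be central holds: at the transition state the two forming and breaking bonds stand, on average, at 54% of their change in bond order; under 40% counts as early and over 60% as late, so it is central; the per cent of the stretch measures something else, the place on the way.

Do H6-C6 and H6-O4 change together or one after the other? At the transition state, H6-C6 and H6-O4 are about equally far along. H6-C6 reaches half of its change at 41% of the stretch of the path in which the bonds change, and H6-O4 reaches half of its change at 43% of that stretch. The blind forecast that H6-C6 would change before H6-O4 along the path stays open: the calculation does not settle it.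

We go on along the path and look again at H6 between O4 and C6: the point at 49% of the stretch of the path in which the bonds change has an electronic energy at B3LYP-D3(BJ)/def2-SVP in the gas phase of 25.7 kcal/mol above the minimum at the reactant end of the path, with 1.15 Å for H6-O4 (bond order 0.53), 1.48 Å for H6-C6 (0.31).

The point at 49% of that stretch is not the path's end: its energy stands 15.0 kcal/mol above the minimum at the product end of the path. The step carries a reaction energy of 10.7 kcal/mol at B3LYP-D3(BJ)/def2-SVP in the gas phase, in electronic energy, between the minima at the two ends of the path.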